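Let me take you through this case. A forecaster sat down with the structures of the two molecules, the bonds that change, the level of theory, the medium and the question asked. It saw no number from the calculation. Start where it started, with the drawing: `FC(F)(F)/[CH:3]=[CH:5]/[CH:7]=[CH2:6].N#C[C:4]#[C:1]C#N>>N#C[C:4]1=[C:1](C#N)[C@H:3](C(F)(F)F)[CH:5]=[CH:7][CH2:6]1`.

As drawn, from left to right, this step is a Diels-Alder reaction with an alkyne as the dienophile.

Partner A is `[CH2:6]=[CH:7]/[CH:5]=[CH:3]/C(F)(F)F`, which bears C3, C5, C6 and C7, and partner B is `N#C[C:4]#[C:1]C#N`, which bears C1 and C4.

What can you read off the drawing? Partner A is a chain of four carbons, running C3, C5, C7, C6. C3 carries the trifluoromethyl group, and C6 is a methylene end. C1 and C4 each carry a cyano group. Two bonds form, C6-C4 and C3-C1, and a ring of six atoms closes. C7-C5 rises to a double bond. C6-C7 drops to a single bond, and C5-C3 drops to a single bond. C4-C1 goes from a triple bond to a double bond. In the product, the cyano groups stay on C1 and C4, and the trifluoromethyl group stays on C3.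

The drawing leaves three things open: how high the barrier stands, how long the forming bonds are at the transition state, and what that transition state looks like. These are the questions the forecaster had to reason toward.

Take the bonds to begin with. The forecaster reasoned that the two alkyne carbons of partner B were electronically equivalent. It concluded that any asymmetry would have to come from partner A. The forecaster thought that the trifluoromethyl group would lower the electron density at C3. It expected C6-C4 to come out shorter than C3-C1 at the transition state.

And the barrier? The forecaster assumed that the cyano groups would deplete the alkyne. It assumed that the trifluoromethyl group would deplete partner A. The forecaster reasoned that the matching between two such partners would be weak. It thought that losing translational and rotational entropy would add to the free energy of activation.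

How would the transition state look? The forecaster pictured a central one.

Now to the calculation, and to the climb. The level is ωB97X-D/def2-TZVP//B3LYP-D3(BJ)/def2-SVP in the gas phase, the energies are given in free energy (low modes after Grimme, 1 atm) and a barrier is counted from the separated molecules, unless something else is named. Here the calculation gives a barrier that comes to 34.7 kcal/mol above the separated molecules, in free energy (low modes after Grimme, 1 atm) at ωB97X-D/def2-TZVP//B3LYP-D3(BJ)/def2-SVP in the gas phase. The blind forecast of 28.0 kcal/mol for the barrier in free energy (low modes after Grimme, 1 atm) above the separated molecules at ωB97X-D/def2-TZVP//B3LYP-D3(BJ)/def2-SVP in the gas phase was 6.7 kcal/mol too low. The whole step comes with a -49.1 kcal/mol reaction energy between the separate, relaxed molecules of the two sides, in free energy (low modes after Grimme, 1 atm) at ωB97X-D/def2-TZVP//B3LYP-D3(BJ)/def2-SVP in the gas phase.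

What does the path look like? The path runs in one stage.

How long are the forming bonds at the saddle point? The optimised structure has C6-C4 measuring 2.24 Å at the transition state. The forecast of 2.16 Å for C6-C4 was 0.08 Å too short, which counts as a hit. At the trifluoromethyl end of partner A, the same structure has C3-C1 measuring 2.42 Å. The forecast of 2.38 Å for C3-C1 was 0.04 Å too short, which counts as a hit. For scale, the product has C6-C4 measuring 1.51 Å at the product end of the path and C3-C1 measuring 1.52 Å.

Lengths give you one view of the bonds, and bond orders give you another. By bond order is meant the Wiberg bond order in the IAO basis, by charge the IAO charge, at B3LYP-D3(BJ)/def2-SVP. Along the chain of partner A, the saddle point carries a bond order of 1.32 for C7-C5 at the transition state, a bond order of 1.55 for C6-C7 and a bond order of 1.56 for C5-C3. The alkyne of partner B carries a bond order of 2.22 for C4-C1.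

What about charge between the two molecules? Partner A has given up 0.19 e of charge at the transition state, and partner B has taken up 0.19 e of charge at the transition state. For the alkyne carbon C4 you read 0.00 e on C4 at the reactant end of the path and -0.04 e on C4 at the transition state. For its neighbour C1 you read 0.02 e on C1 at the reactant end of the path and -0.04 e on C1 at the transition state.

Now the forming bonds once more, and how far they have come. The saddle point has a bond order of 0.30 for C6-C4 and a bond order of 0.24 for C3-C1. C6-C4 has covered 30% of the way to its product bond order, and C3-C1 has covered 24% of the way to its product bond order. The two forming bonds have made 27% of their change in bond order on average. Turning to the look of the transition state, the blind forecast that the transition state would be central does not hold: the transition state is early.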